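Notes to self on this step: `c1ccc(C(N[C@@H:5]2c3c(CC(C)(C)[C@H:1]2[O:3][C:9](C)=[O:2])ccc(c3)C#N)=O)cc1>>[OH:2][C:9](C)=[O:3].c12[C:5](NC(c3ccccc3)=O)=[CH:1]C(C)(Cc1ccc(C#N)c2)C`.

The forecaster pictured the carbonyl oxygen O2 reaching over to take H5 from C5 in a cyclic transition state. The forecaster expected O3-C1 to stretch far ahead of the hydrogen transfer. It reasoned that C1 would carry substantial cationic character and that the departing acetate would carry substantial negative charge. The forecaster thought that cation would be poorly stabilised since C1 was secondary and not benzylic. The forecaster judged that the quaternary carbon beside C1 would give modest help. The forecaster reasoned that the hydrogen on C5 would be more favourable, being benzylic and next to the amide nitrogen. It argued that the new double bond would be conjugated with the aryl ring and the nitrogen lone pair. It thought the cyano group would make H5 somewhat more acidic. The forecaster reasoned that product conjugation and the acidified hydrogen should bring the barrier below that of a simple secondary acetate, and that ring constraint should give some of it back. It expected a strong stretch of O3-C1 at the saddle and a moderate stretch of C5-H5, with the proton nearer carbon.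

As drawn, O2-H5 forms while O3-C1 and C5-H5 break. C9-O2 drops to a single bond, C9-O3 becomes a double bond, and C1-C5 becomes a double bond.

Read left to right, the step is a loss of acetic acid from an acetate.

A neural network potential named OrbMol v2 supplied energies and coordinates. The potential was fitted to ωB97M-V in def2-TZVPD. A small network taught on like steps at the potential's target DFT level adjusted the electronic energies and left the geometries unchanged.

Energies are gas-phase electronic energy, measured from the minimum at the start of the path.

How high is the step? The calculation arrives at a barrier that comes to 42.5 kcal/mol. The blind forecast of 43.0 kcal/mol for the barrier proved 0.5 kcal/mol too high. For the overall energy balance of the step, the result is a 3.4 kcal/mol reaction energy, between the path's two minima, the products lying together as one complex. The barrier comes from a single starting conformer.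

Now the bonds at the transition state. GFN2-xTB gave the Wiberg bond orders. Around C9, the transition state shows a bond order of 1.38 for C9-O2 in the transition state and a bond order of 1.45 for C9-O3. Over in the ring, the same structure has a bond order of 1.24 for C1-C5.

Then O2-H5, the bond that forms. The saddle point carries a bond order of 0.48 for O2-H5 alongside O2-H5 at 1.18 Å. In the acetic acid, the geometry has O2-H5 measuring 0.97 Å at the path's end.

Then O3-C1, the bond that breaks at C1. The saddle point has a bond order of 0.47 for O3-C1. The optimised structures have O3-C1 of length 1.44 Å at the start of the path and O3-C1 at 1.85 Å at the transition state. The forecast of 2.15 Å for O3-C1 came out 0.30 Å too long.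

Finally C5-H5, the other bond that breaks. Here the saddle point shows a bond order of 0.33 for C5-H5. For the lengths, the geometries give C5-H5 at 1.09 Å in the path's first minimum and C5-H5 at 1.42 Å in the transition structure. The forecast of 1.28 Å for C5-H5 lay 0.14 Å too short. The guess that the proton would sit nearer carbon did not hold, as the saddle has it nearer oxygen. Electronic energies include no zero-point energy, while a hydrogen moves in this step.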